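`C=CC[N+:2](=[CH2:6])[O-:9].c1csc([C:4]#[CH:1])c1`

Two bonds have to be made when `C=CC[N+:2](=[CH2:6])[O-:9]` meets a terminal alkyne: C6-C1 and O9-C4. With them, C6-N2 drops to a single bond and C1-C4 drops to a double bond, and the atoms N2, C6, C1, C4 and O9 close into a five-membered ring, as drawn in `C=CC[N:2]1[CH2:6][CH:1]=[C:4](c2cccs2)[O:9]1`. In the shared reactant, O9 carries the formal negative charge, N2 the formal positive charge, and C6 is a methylene end. Both formal charges are gone in the product. Two reactions stand side by side here. In the 2-thienyl member the alkyne is `[CH:1]#[C:4]c1cccs1`, in the methyl member `[CH:1]#[C:4]C`, and the other reactant stays the same, with its allyl group on N2. The varied group sits directly on C4, one of the atoms that receives a new bond, while C1 bears a hydrogen in both alkynes. What does this exchange do to the barrier? Which of the two new bonds responds at the transition state, the one at the substituted carbon or the one at its neighbour? And how evenly do the two bonds form?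

For the energies, the level is ωB97M-V/def2-TZVP//B3LYP-D3(BJ)/def2-SVP in the gas phase and the energies are given in electronic energy, unless something else is named; a barrier is counted from the separated molecules. In the calculation, going from the methyl member to the 2-thienyl member raises the barrier in electronic energy above the separated molecules at ωB97M-V/def2-TZVP//B3LYP-D3(BJ)/def2-SVP in the gas phase by 1.2 kcal/mol, from 12.3 kcal/mol to 13.5 kcal/mol. A second pair of barriers stands beside these: the barrier in electronic energy above the separated molecules at B3LYP-D3(BJ)/def2-SVP in the gas phase for the methyl member, 7.7 kcal/mol, is higher than that for the 2-thienyl member, 6.6 kcal/mol.

What differs at the transition state? In each member the reacting atoms form a ring of five. The group stands on C4. The bond to look at next is O9-C4, and at that carbon, O9-C4 at the transition state of the methyl member, 2.19 Å, is shorter than that bond at the transition state of the 2-thienyl member, 2.38 Å. Across the alkyne, at C1, the other forming bond is C6-C1, and there C6-C1 at the transition state of the methyl member, 2.18 Å, is longer than that bond at the transition state of the 2-thienyl member, 2.08 Å. How far has each bond come? For this question, bond orders are Wiberg bond orders in the IAO basis, at B3LYP-D3(BJ)/def2-SVP. At the transition state of the 2-thienyl member, C6-C1 is further along than O9-C4. For the pair of forming bonds, the mean share of their change in bond order that the two forming bonds have made at the transition state of the methyl member, 30%, and that at the transition state of the 2-thienyl member, 29%, are about the same. The transition state is early in both members. As a measure of how evenly the two bonds change, the synchronicity at the transition state of the methyl member, 0.86, is larger than that at the transition state of the 2-thienyl member, 0.67. Where the step ends is the remaining comparison: the reaction energy in electronic energy between the separate, relaxed molecules of the two sides at ωB97M-V/def2-TZVP//B3LYP-D3(BJ)/def2-SVP in the gas phase for the methyl member, -52.6 kcal/mol, and that for the 2-thienyl member, -52.4 kcal/mol, are about the same.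

How does the barrier go with the C6-C1 distance at the transition state in this pair?

In this pair the lower barrier in electronic energy above the separated molecules at ωB97M-V/def2-TZVP//B3LYP-D3(BJ)/def2-SVP in the gas phase goes with the longer C6-C1 distance at the transition state.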